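A: The forecaster saw the structures, the bonds that change, the level, the medium and what was asked. It saw no number of the calculation, neither a length nor an energy.

B: Which structures?

A: The step as drawn is `COc1ccccc1[C@:6]12C[C@@H](C#N)[C@H:8]([N:4]=[N:3]1)[N:5]=[N:2]2>>COc1ccccc1[C:6]1=[N:3][N:4]=[CH:8][C@H](C#N)C1.[N:5]#[N:2]`.

B: Read it for me from the drawing.

A: C6 and C8 are joined by three links. One runs through the methylene carbon and the carbon with the cyano group, one through N3 and N4, and one through N2 and N5. C6 bears the methoxyphenyl group and C8 bears a hydrogen. C6-N2 and N5-C8 break, so N2 and N5 leave as dinitrogen, joined by a triple bond as drawn. N3 and N4 stay in a six-membered ring with C6, C8 and the two carbons between them. In that ring C6-N3 rises to a double bond, C8-N4 rises to a double bond, and N4-N3 drops to a single bond. The step drawn here, read from left to right, is a retro-Diels-Alder loss of dinitrogen from the bridged adduct of an azine and an alkene or allene.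

B: What would somebody conclude with only that in hand?

A: The forecaster reasoned that the new nitrogen triple bond and the conjugation of the new ring should drive the step. It reasoned that the product side should lie far downhill, and that the transition state should come early.

B: Does that reasoning tell the two breaking bonds apart?

A: The forecaster expected the aryl group to delocalize the electron deficiency or spin developing at C6, so C6-N2 should stretch more than N5-C8. It thought that the cyano-bearing neighbour of C8 would keep that end tighter. Each bond was expected to stretch past a normal single bond.

B: And the height of the climb?

A: The forecaster argued that the donating aryl group and the bicyclic frame should both lower the cost. It guessed a figure for the barrier and a length for each breaking bond.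

B: Now the calculation. Where do the two bonds start?

A: The optimised reactant has a C6-N2 distance of 1.50 Å at the reactant end of the path and an N5-C8 distance of 1.48 Å.

B: And at the saddle point?

A: At the aryl-bearing carbon, the computed saddle point shows a C6-N2 distance of 1.85 Å at the transition state. The forecast of 2.15 Å for C6-N2 turned out 0.30 Å too long. At the other end of the departing pair, the same structure has an N5-C8 distance of 1.74 Å. The forecast of 1.95 Å for N5-C8 turned out 0.21 Å too long.

B: Lengths are one measure. What about the bonding around the ring?

A: By bond order is meant the Wiberg bond order in the IAO basis, by charge the IAO charge, at B3LYP-D3(BJ)/def2-SVP. In the ring, the saddle point carries a bond order of 1.25 for C6-N3 at the transition state and a bond order of 1.24 for C8-N4, beside a bond order of 1.56 for N4-N3. The departing nitrogen pair shows a bond order of 2.33 for N2-N5.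

B: And the two bonds that break?

A: The bond order of N5-C8 at the transition state, 0.63, is larger than that of C6-N2, 0.53. By the same measure, C6-N2 has made 44% of its change in bond order at the transition state, and N5-C8 has made 35% of its change in bond order. The two breaking bonds have made 39% of their change in bond order on average.

B: Does anything sit between the two ends?

A: The path runs in one stage. The calculation assigns a synchronicity of 0.90 at the transition state.

B: And the look of the transition state?

A: The blind forecast that the transition state would be early holds: the transition state is early.

B: That leaves the energies.

A: Unless the sentence names something else, read every energy as electronic energy at ωB97M-V/def2-TZVP on geometries from B3LYP-D3(BJ)/def2-SVP in the gas phase and every barrier as measured from the minimum at the reactant end of the path. Across the whole step the calculation gives a reaction energy that comes to -42.3 kcal/mol in electronic energy between the minima at the two ends of the path at ωB97M-V/def2-TZVP//B3LYP-D3(BJ)/def2-SVP in the gas phase.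

B: And the climb to the saddle point?

A: The computed climb is an 11.0 kcal/mol barrier in electronic energy above the minimum at the reactant end of the path at ωB97M-V/def2-TZVP//B3LYP-D3(BJ)/def2-SVP in the gas phase. The blind forecast of 17.0 kcal/mol for the barrier in electronic energy above the minimum at the reactant end of the path at ωB97M-V/def2-TZVP//B3LYP-D3(BJ)/def2-SVP in the gas phase turned out 6.0 kcal/mol too high.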